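Which bonds have to be made and broken in `C/[N+:1]([CH2-:4])=[CH:5]/C#N.CS[C:3]#[C:2]C>>CS[C:3]1=[C:2](C)[C@@H:5](C#N)[N:1](C)[CH2:4]1`, and what sits at the atoms C2, C3, C4 and C5?

The step drawn here, read from left to right, is a 1,3-dipolar cycloaddition of an azomethine ylide to an alkyne.

Two bonds have to be made: C5-C2, from the cyano-bearing end of the ylide to the methyl-bearing carbon of the alkyne, and C4-C3, from the methylene end of the ylide to the sulfur-bearing carbon of the alkyne. As drawn, no bond has to be broken outright; the changes elsewhere are changes of bond order.

Take the left side molecule by molecule. The ylide `C/[N+:1]([CH2-:4])=[CH:5]/C#N` is neutral overall and carries two formal charges, plus on N1 and minus on C4. It also holds a carbon-nitrogen double bond, the one that leads to C5. The alkyne `CS[C:3]#[C:2]C` is a thioether as well: its sulfur is bonded directly to C3 and carries a methyl group of its own.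

The right side is one molecule, `CS[C:3]1=[C:2](C)[C@@H:5](C#N)[N:1](C)[CH2:4]1`, which holds every atom of the two molecules on the left. It is a five-membered ring with one nitrogen in it. Both formal charges are gone from the drawing. C2-C3, a triple bond in the alkyne, is a double bond in the ring, and the ylide's carbon-nitrogen double bond is a single bond there. C5 is a stereocentre in the product, drawn with a defined configuration.

In this class two molecules become one; the two reaction energies told here are taken between the separate, relaxed molecules of the two sides, as the product side's energy less the reactant side's; the geometries, the harmonic frequencies and the energies all come from one level, B3LYP-D3(BJ)/def2-SVP in the gas phase.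

A correction of +4.4 kcal/mol leads from this step's reaction energy of -72.6 kcal/mol in electronic energy to -68.2 kcal/mol with zero-point energy.

Every vibration keeps some energy even at absolute zero, its zero-point energy; two molecules end as one, so free motion has turned into further vibrations, and the product side holds more zero-point energy.

Whatever the class, over 22,029 computed steps in which two molecules become one, the largest with 28 non-hydrogen atoms, the corrections have their median at +4.5 kcal/mol; +3.4 kcal/mol to +5.6 kcal/mol holds four in five; so a step of no known class is estimated by its electronic reaction energy plus 4.5 kcal/mol, with 1.1 kcal/mol as the margin. That margin comes from the classes counted, most of them cycloadditions, and holds less often outside them.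

+4.8 kcal/mol is the median correction of 482 counted steps of this one class; four in five of them lie from +4.2 kcal/mol to +5.8 kcal/mol; this step lies inside that range.

For a further step of the class: add 4.8 kcal/mol to its electronic reaction energy to obtain the one with zero-point energy; margin 1.0 kcal/mol (how far that range reaches from its median); the margins told here describe the correction's spread, not the reaction energy's accuracy.

This step by the coarser rule: -68.1 kcal/mol, against -68.2 kcal/mol from the calculation, a gap of 0.1 kcal/mol, inside that rule's margin of 1.1 kcal/mol.

The class's rule on this step: -72.6 kcal/mol plus 4.8 kcal/mol gives -67.8 kcal/mol, 0.4 kcal/mol from the computed -68.2 kcal/mol, inside the class's margin of 1.0 kcal/mol; the nearer estimate is the coarser one.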